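How high is the barrier of the step `CO/[CH:2]=[CH:10]\C.C[C:7](=[O:9])[O:3][OH:5]>>CO[C@@H:2]1[C@H:10](C)[O:5]1.C[C:7]([OH:9])=[O:3]`, and what does its transition state look like?

The forecaster thought that the methoxy group on C2 would push electron density into the double bond. Let us read the drawing with that thought in mind, patiently and one molecule at a time.

The step drawn here, read from left to right, is an epoxidation of an alkene by a peracid (the Prilezhaev reaction). Partner A is `C/[CH:10]=[CH:2]\OC`, which bears C2 and C10, and partner B is `C[C:7](=[O:9])[O:3][OH:5]`, which bears O3, H5, O5, C7 and O9. In partner A, C2 carries the methoxy group, C10 carries the methyl group, and a double bond joins the two carbons. In partner B, O5 carries H5, O3 links O5 to C7, and O9 is the carbonyl oxygen on C7. On the way to the products, C10-O5 and C2-O5 form, O5-O3 breaks, O5-H5 breaks and H5-O9 forms. One product holds a three-membered ring of two carbons and one oxygen.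

Back to the forecast. The forecaster reasoned that partner A should be a strong nucleophile toward the electrophilic peroxide oxygen of partner B. It reasoned that the electronic match should be good and that the barrier should be lower than for a simple disubstituted alkene. The forecaster expected an early transition state from so strongly activated a double bond. O5-O3 should be stretched beyond its resting length, and H5 should still sit on O5 with an open contact to O9. The forecaster guessed a figure for the barrier and for each of these two distances.

Now to the calculation, one question at a time, starting with the energy. Unless something else is named, an energy here is an enthalpy at ωB97M-V/def2-TZVP on geometries from B3LYP-D3(BJ)/def2-SVP in the gas phase, and a barrier is counted from the complex of the two partners. A first look at the calculation gives a barrier of 5.7 kcal/mol in electronic energy above the separated molecules at B3LYP-D3(BJ)/def2-SVP in the gas phase. The figure your question asks for comes out as a barrier of 22.3 kcal/mol in enthalpy above the complex of the two partners at ωB97M-V/def2-TZVP//B3LYP-D3(BJ)/def2-SVP in the gas phase. The blind forecast of 10.0 kcal/mol for the barrier in enthalpy above the complex of the two partners at ωB97M-V/def2-TZVP//B3LYP-D3(BJ)/def2-SVP in the gas phase lies 12.3 kcal/mol under the calculated value. For the step as a whole, the calculation gives a -57.0 kcal/mol reaction energy in enthalpy between the minima at the two ends of the path at ωB97M-V/def2-TZVP//B3LYP-D3(BJ)/def2-SVP in the gas phase.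

Which partner pays for reaching the shape of the saddle point? The electronic distortion energy of partner B at B3LYP-D3(BJ)/def2-SVP in the gas phase, 24.5 kcal/mol, is larger than that of partner A, 2.0 kcal/mol. Set against this cost stands an electronic interaction energy of -20.9 kcal/mol between the two distorted partners at the transition state at B3LYP-D3(BJ)/def2-SVP in the gas phase.

Next, look at the atoms around the peroxide link. The optimised path starts with O5-O3 at 1.43 Å at the reactant end of the path and arrives at O5-O3 at 1.81 Å at the transition state. The forecast of 1.85 Å for O5-O3 is 0.04 Å longer than the calculated value and counts as a hit.

What about the hydrogen on its way across? In the computed structure, H5 stands on O5 with O5-H5 at 1.00 Å, and its contact to the carbonyl oxygen is H5-O9 at 1.71 Å. The forecast of 1.60 Å for H5-O9 is 0.11 Å shorter than the calculated value.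

The ring bonds come next, and here the saddle point has C10-O5 at 2.07 Å and C2-O5 at 2.30 Å.

To go from lengths to the state of each bond, we need one definition. Bond orders are Wiberg bond orders in the IAO basis and charges are IAO charges, at B3LYP-D3(BJ)/def2-SVP. Which way does charge travel between the two molecules? Partner A has given up 0.36 e of charge at the transition state, and partner B has taken up 0.36 e of charge at the transition state. The orbitals of the separate partners stand beside this: the gap from the HOMO of partner B to the LUMO of partner A at B3LYP-D3(BJ)/def2-SVP, 8.7 eV, is larger than the gap from the HOMO of partner A to the LUMO of partner B at B3LYP-D3(BJ)/def2-SVP, 5.4 eV.

Finally, how far has each bond come? Around O5, O5-O3 has made 45% of its change in bond order at the transition state, while C10-O5 has made 33% of its change in bond order and C2-O5 has made 18% of its change in bond order. For the hydrogen, H5-O9 has made 10% of its change in bond order, and O5-H5 has made 4% of its change in bond order. On average the several forming and breaking bonds stand at 22% of their change in bond order, with a synchronicity of 0.61 at the transition state. As for the sequence, along the path C10-O5 changes before C2-O5, and along the path O5-O3 changes before O5-H5.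

And where on the path does the saddle point stand? The blind forecast that the transition state would be early holds: the transition state is early.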